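The bonds to be made and broken stand in the drawn reaction: `Clc1cccc([C@@H:3]2[CH:8]=[CH:4][CH2:7][CH:10]=[CH:2]2)c1>>Clc1cccc(-[c:3]2[cH:8][cH:4][cH:7][cH:10][cH:2]2)c1.[H][H]`. The step drawn here, read from left to right, is a loss of dihydrogen from a cyclohexa-1,4-diene to an arene. H3-H7 forms, and H3-C3 and C7-H7 break, with the two hydrogens coming from two different carbons of one six-membered ring. In the reactant, C3 is bonded to C8 and C2, and C7 is bonded to C4 and C10. The drawn double bonds are C8-C4 and C10-C2, and C3 and C7 stand opposite each other in the ring. Besides its two ring bonds, C3 carries H3 and a chlorophenyl group, whose chlorine is meta to the bond to C3. C7 carries H7 and one further hydrogen, and each of C8, C4, C10 and C2 carries one hydrogen. The products are dihydrogen, made of H3 and H7, and a chlorobiphenyl. In its new arene ring, C3 bears no hydrogen and C7 bears one. There, C3-C8, C3-C2, C4-C7 and C7-C10 gain double-bond character.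

Every barrier is taken from the reactant at its lowest located minimum; no structure was relaxed in a solvent model: each such model acts on the gas-phase geometries as they are; the level is B3LYP-D3(BJ)/def2-SVP throughout, and the kind of energy is electronic. This step's barrier stands at 45.3 kcal/mol in the gas phase and at 45.0 kcal/mol in a conductor-like polarizable continuum model of acetonitrile; that makes a shift of -0.3 kcal/mol. Looking at all 117 counted steps of this class, the median of the shifts is -0.3 kcal/mol, and -0.5 kcal/mol to -0.1 kcal/mol is the span of eight in ten; this step, itself counted, lies within that span. When a further step of the class is taken up, take 0.3 kcal/mol off the value in the gas phase, and the result estimates that step's barrier in the conductor-like model of acetonitrile; that estimate has a margin of 0.2 kcal/mol, the span's greatest distance from the median; the margin takes up the spread of the shift: how near a continuum model comes to a real solvent is another matter; the margin of this class is larger than half of its median shift (0.2 kcal/mol against 0.3 kcal/mol): in eight of ten counted steps the barrier shifts the same way, by -0.5 kcal/mol at one end and -0.1 kcal/mol at the other. Put to this step, the rule gives 45.3 kcal/mol less 0.3 kcal/mol, or 45.0 kcal/mol: to the tenth the barrier computed in the conductor-like model of acetonitrile; with nothing taken off the gap would be 0.3 kcal/mol.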